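A: Take `FC(F)(F)[C@@H:8]([CH:5]=[CH2:6])[O:7][C:2]#[N:9]>>FC(F)(F)/[CH:8]=[CH:5]\[CH2:6][N:9]=[C:2]=[O:7]`. C8 carries the trifluoromethyl group, one hydrogen, O7 and the vinyl group, whose inner carbon is C5 and whose methylene end is C6.

B: And what stands on O7?

A: O7 joins C8 to C2, and C2 is the carbon of a cyano group, triple-bonded to N9. The nitrogen N9 is the open end of that chain, and C6 is the open end of the vinyl group.

B: What has to happen to get from the left side to the right?

A: Compare the connections. On the right N9 is bonded to C6, and O7 has C2 as its only partner. So N9-C6 forms and O7-C8 breaks.

B: Is that all?

A: Four further bonds change their drawn order. C2-O7 rises to a double bond and N9-C2 drops to a double bond, which leaves O7, C2 and N9 as an isocyanate. C5-C6 drops to a single bond and C8-C5 rises to a double bond. The three-carbon unit is attached through C8 on the left and through C6 on the right.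

B: Where does the trifluoromethyl group end up?

A: It stays on C8, and none of its bonds changes. In the product C6 is a methylene group between N9 and C5, and the trifluoromethyl group and C6 are drawn on the same side of the new double bond.

B: And the stereocentre?

A: C8 is drawn as a stereocentre in the reactant, and the product has none.

B: What do the reacting atoms look like at the saddle point?

A: They form a ring of six atoms, running through C8, O7, C2, N9, C6 and C5 in that order.

B: How high is that saddle point?

A: Each number in a solvent rests on single points at the gas-phase geometries, in electronic energy at B3LYP-D3(BJ)/def2-SVP, and is set against the gas phase; the barrier is counted from the minimum at the reactant end of the path; up to 0.5 kcal/mol counts as about the same. For this step the calculation gives a barrier of 14.9 kcal/mol in the gas phase.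

B: In acetonitrile the conductor-like model lowers the barrier by 0.2 kcal/mol and SMD lowers it by 1.0 kcal/mol: the first counts as about the same as in the gas phase.

A: In toluene the conductor-like model lowers the barrier by 0.1 kcal/mol and SMD lowers it by 0.8 kcal/mol: the first counts as about the same as in the gas phase.

B: Acetonitrile and toluene leave the barrier about where the other does, 0.1 kcal/mol apart, both in the conductor-like model.

A: By charge is meant the IAO charge. The labelled atoms as drawn are C2, C5, C6, C8, O7 and N9: N9-C6 forms, O7-C8 breaks, C2-O7 and C8-C5 rise to double bonds, N9-C2 drops to a double bond, and C5-C6 drops to a single bond.

B: Signs aside, the labelled atoms bear 0.11 e more charge at the transition state than at the reactant end of the path. In every 100 steps computed alike whose labelled atoms bear over 0.10 e more charge, signs aside, at the transition state, acetonitrile in the conductor-like model lowers the barrier in 64, raises it in 16 and leaves it about the same in 20: this step belongs to the 20 with about the same barrier; in SMD acetonitrile lowers this step's barrier.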